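`C[c:1]1nc[cH:6][n:3][n:5]1.CO[C:4]#[CH:7]`

A methyl group sits on C1 of the ring in `C[c:1]1nc[cH:6][n:3][n:5]1`, and C1 is bonded to N5. C6 carries a hydrogen and is bonded to N3. In `CO[C:4]#[CH:7]`, a methoxy group sits on C4 of the triple bond, and C7 at its other end carries a hydrogen. The ring of `Cc1nccnn1` has six members, three of them nitrogen atoms. The whole step is drawn as `C[c:1]1nc[cH:6][n:3][n:5]1.CO[C:4]#[CH:7]>>CO[c:4]1[cH:6]cn[c:1](C)[cH:7]1.[N:3]#[N:5]`. Two bonds form, C1-C7 and C6-C4, and two break, C1-N5 and N3-C6. N3 and N5 leave as `N#N`. The remaining atoms make up `CO[c:4]1[cH:6]cn[c:1](C)[cH:7]1`, which keeps the methoxy group on C4 and the methyl group on C1. In that new ring, C7 is bonded to both C1 and C4.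

The drawn ends leave several matters open. How many kinetic steps separate them? Does a bicyclic adduct stop the path on its way down? How high is the saddle point, and what exactly does a barrier value refer to?

The step drawn here, read from left to right, is a Diels-Alder reaction of a triazine or pyridazine with an alkyne in which dinitrogen leaves in the same kinetic step. From the saddle point the path followed at this level leads down to the aromatic ring and dinitrogen and passes the bicyclic adduct's geometry without stopping at a minimum.

One saddle point carries several barrier values, each tied to the way it is counted. For what follows, unless something else is named, barriers are counted from the separated molecules and given in electronic energy, in the gas phase, at ωB97M-V/def2-TZVP//B3LYP-D3(BJ)/def2-SVP. On that count, the calculation places the saddle point at a barrier of 22.4 kcal/mol above the separated molecules, in electronic energy at ωB97M-V/def2-TZVP//B3LYP-D3(BJ)/def2-SVP in the gas phase.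

How much of this value belongs to the method that evaluates the energy? The geometries can stay fixed while the method changes. Level after level on the same structures (the saddle point and the minima on both sides, from B3LYP-D3(BJ)/def2-SVP), the barrier in electronic energy above the separated molecules in the gas phase reads 19.3 kcal/mol at B3LYP-D3(BJ)/def2-SVP, 17.9 kcal/mol at B3LYP-D3(BJ)/6-31G(d), 19.4 kcal/mol at M06-2X/6-31G(d), 16.4 kcal/mol at PBE0-D3(BJ)/def2-SVP and 22.4 kcal/mol at ωB97M-V/def2-TZVP. Each value can also be set against the level that produced the geometry. On this reference, from B3LYP-D3(BJ)/def2-SVP to B3LYP-D3(BJ)/6-31G(d)//B3LYP-D3(BJ)/def2-SVP the barrier, counted from the separated molecules, falls by 1.4 kcal/mol; both barriers are in electronic energy in the gas phase. Turning to the next method, from B3LYP-D3(BJ)/def2-SVP to M06-2X/6-31G(d)//B3LYP-D3(BJ)/def2-SVP the barrier, counted from the separated molecules, moves by 0.1 kcal/mol: the two values count as about the same; both barriers are in electronic energy in the gas phase. For the remaining comparison on this reference, from B3LYP-D3(BJ)/def2-SVP to PBE0-D3(BJ)/def2-SVP//B3LYP-D3(BJ)/def2-SVP the barrier, counted from the separated molecules, falls by 2.9 kcal/mol; both barriers are in electronic energy in the gas phase.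

Where does the step lead once the saddle point is passed? The step has a reaction energy of -103.9 kcal/mol between the minima at the two ends of the path, in electronic energy at B3LYP-D3(BJ)/def2-SVP in the gas phase. The step has a reaction energy of -107.9 kcal/mol between the minima at the two ends of the path, in electronic energy at ωB97M-V/def2-TZVP//B3LYP-D3(BJ)/def2-SVP in the gas phase.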